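Where on its path does the saddle point of `Brc1ccc([C:5]([CH:1]=[C:9]=[O:6])=[O:10])cc1.FC(F)(F)[CH:7]=[O:4]>>FC(F)(F)[C@@H:7]1[O:10][C:5](c2ccc(Br)cc2)=[CH:1][C:9](=[O:6])[O:4]1` lie, and where does that stand among steps of its kind?

Two bonds have to be made, O10-C7 and C9-O4, and four others change their drawn order: C5-C1, O10-C5, C1-C9 and C7-O4. The step drawn here, read from left to right, is a [4+2] cycloaddition of an alpha-oxoketene with a carbonyl compound to a 1,3-dioxin-4-one.

Take the alpha-oxoketene `[O:6]=[C:9]=[CH:1][C:5](=[O:10])c1ccc(Br)cc1` atom by atom. Its chain starts at the ketone carbon C5, which carries O10 as a double-bonded oxygen and also a para-bromophenyl ring. The chain runs on through C1, which carries one hydrogen, to C9, which is double-bonded to both C1 and O6. The four atoms O10, C5, C1 and C9 form a unit with O10 at one end and C9 at the other.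

The carbonyl compound `[O:4]=[CH:7]C(F)(F)F` is trifluoroacetaldehyde. Its carbon C7 carries one hydrogen and a trifluoromethyl group and is double-bonded to O4, so these two atoms supply the remaining pair of ring members.

Now join the ends. O10 bonds to C7, and C9 bonds to O4. In the drawn product `[O:6]=[C:9]1[CH:1]=[C:5](c2ccc(Br)cc2)[O:10][C@@H:7](C(F)(F)F)[O:4]1` the ring has six members, in the order C7, O10, C5, C1, C9, O4, and O4 closes back onto C7.

Next, walk round that ring and read the bonds. C5-C1 rises to a double bond. O10-C5 drops to a single bond. C1-C9 drops to a single bond. C7-O4 drops to a single bond. All the atoms bonded to each other in the reactants stay bonded in the product, so the drawing shows new bonds and altered orders and nothing that comes apart.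

The groups at the reacting atoms, as drawn, are these. C5 keeps its para-bromophenyl ring and is now a ring carbon, bonded to O10 and C1. C1 keeps its hydrogen and stands between C5 and C9. C9 keeps O6 as a double-bonded oxygen and carries O4 as a single-bonded one, which gives an ester-type group inside the ring. C7 keeps its hydrogen and its trifluoromethyl group, is bonded to both O4 and O10, and is drawn with a defined configuration.

A bond's progress is the share made of its change in Wiberg bond order from end to end of the path; the energies, electronic, in the gas phase, at B3LYP-D3(BJ)/def2-SVP, count from the complex of the two partners. 6.7 kcal/mol is the barrier, -26.2 kcal/mol the reaction energy. The saddle point in numbers: O10-C7 2.01 Å (bond order 0.27) and C9-O4 2.14 Å (bond order 0.17). 22%: so far, on the mean, the two forming bonds have come at the saddle point; over 91 steps of the class, computed alike, the median is 24%, and the middle eight tenths run from 21% to 31%: this step lies at the lower edge of that span, within a point of its end. These steps split at their median reaction energy, -23.1 kcal/mol: the more downhill half has its saddle points at a median of 23%, the other half at 27%: in this class the bonds have come less far at the saddle points of the more downhill steps; this step is of the more downhill half. Three classes, computed alike and ordered by their median reaction energies, each with that median and, behind it, the median of how far the bonds have come at its saddle points: a 1,3-dipolar cycloaddition of an azomethine imine to an alkene, 123 steps: -37.4 kcal/mol, 31%; this step's class, 91 steps: -23.1 kcal/mol, 24%; a Cope rearrangement, 509 steps: -2.0 kcal/mol, 49%. A next step of this step's class has 7 points to allow for around the class's median: eight of ten or more of its steps keep within that; less far the more downhill that next step is.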